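The ring in which the bonds change belongs to the saddle point of this reaction: `CC[CH2:6][B:3]1OCCO1.C[C:1](=[O:4])[OH:7]>>CC[CH3:6].C[C:1]([O:4][B:3]1OCCO1)=[O:7]`. At the saddle point the six reacting atoms B3, O4, C1, O7, H7 and C6 form that ring. As drawn, from left to right, this step is a protonolysis of a carbon-boron bond by a carboxylic acid through a six-membered ring.

What do the drawn structures say about the bonds? In the boron compound, B3 belongs to a five-membered ring with two oxygen atoms and carries a three-carbon chain through C6. In the acid, C1 bears a methyl group and the two oxygens, and O7 holds H7. Two bonds form and two break: B3-O4 and C6-H7 are new, while B3-C6 and H7-O7 are lost. Inside the carboxyl group, C1-O4 drops to a single bond and O7-C1 rises to a double bond.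

Where was the saddle point found? The saddle point and the minima on both sides were optimised at B3LYP-D3(BJ)/def2-SVP in the gas phase. Every other level named below is a single point on those geometries. Two questions are open. How high is the barrier, and what number does each level give for it?

Start with the level of the geometry. Energies are given in electronic energy at B3LYP-D3(BJ)/def2-SVP in the gas phase, unless something else is named, and a barrier is counted from the separated molecules. The calculation gives a barrier of 21.4 kcal/mol in electronic energy above the separated molecules at B3LYP-D3(BJ)/def2-SVP in the gas phase. For the step as a whole it finds a reaction energy of -20.7 kcal/mol in electronic energy between the separate, relaxed molecules of the two sides at B3LYP-D3(BJ)/def2-SVP in the gas phase.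

What does B3LYP/def2-SVP give, the same basis set with the dispersion term left out? The computed numbers are a barrier of 27.8 kcal/mol in electronic energy above the separated molecules at B3LYP/def2-SVP//B3LYP-D3(BJ)/def2-SVP in the gas phase and, for the two sides, a reaction energy of -21.7 kcal/mol in electronic energy between the separate, relaxed molecules of the two sides at B3LYP/def2-SVP//B3LYP-D3(BJ)/def2-SVP in the gas phase. The term has its own entry: at B3LYP-D3(BJ)/def2-SVP, in electronic energy, the D3(BJ) dispersion term lowers the barrier, counted from the separated molecules, by 6.4 kcal/mol.

Now a different functional and a different basis set: what does M06-2X/def2-TZVP give? Here the saddle point comes out with a barrier of 25.2 kcal/mol in electronic energy above the separated molecules at M06-2X/def2-TZVP//B3LYP-D3(BJ)/def2-SVP in the gas phase. The step carries a reaction energy of -20.5 kcal/mol in electronic energy between the separate, relaxed molecules of the two sides at M06-2X/def2-TZVP//B3LYP-D3(BJ)/def2-SVP in the gas phase. Against the level of the geometry, going from B3LYP-D3(BJ)/def2-SVP to M06-2X/def2-TZVP//B3LYP-D3(BJ)/def2-SVP, in electronic energy in the gas phase, raises the barrier, counted from the separated molecules, by 3.8 kcal/mol.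

Two levels remain, and they share one functional across two basis sets. What does ωB97X-D/6-311+G(d,p) give? This single point yields a barrier of 29.5 kcal/mol in electronic energy above the separated molecules at ωB97X-D/6-311+G(d,p)//B3LYP-D3(BJ)/def2-SVP in the gas phase. For the two sides it has a reaction energy of -15.9 kcal/mol in electronic energy between the separate, relaxed molecules of the two sides at ωB97X-D/6-311+G(d,p)//B3LYP-D3(BJ)/def2-SVP in the gas phase. In terms of the shift, going from B3LYP-D3(BJ)/def2-SVP to ωB97X-D/6-311+G(d,p)//B3LYP-D3(BJ)/def2-SVP, in electronic energy in the gas phase, raises the barrier, counted from the separated molecules, by 8.1 kcal/mol.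

And ωB97X-D/def2-TZVP, the remaining basis set? On the same structures the calculation arrives at a barrier of 28.7 kcal/mol in electronic energy above the separated molecules at ωB97X-D/def2-TZVP//B3LYP-D3(BJ)/def2-SVP in the gas phase. The two sides come to a reaction energy of -17.9 kcal/mol in electronic energy between the separate, relaxed molecules of the two sides at ωB97X-D/def2-TZVP//B3LYP-D3(BJ)/def2-SVP in the gas phase. The shift completes the series: going from B3LYP-D3(BJ)/def2-SVP to ωB97X-D/def2-TZVP//B3LYP-D3(BJ)/def2-SVP, in electronic energy in the gas phase, raises the barrier, counted from the separated molecules, by 7.3 kcal/mol.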